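As drawn, the reactant `C/[CH:3]=[CH:4]/[CH2:1][O:8]/[CH:7]=[CH:9]/c1ccncc1` has O8 between two carbon chains. On one side O8 is bonded to the methylene carbon C1, which is joined to C4; C4 is double-bonded to C3, and C3 bears a methyl group. On the other side O8 is bonded to C7, which is double-bonded to C9, and C9 bears a pyridyl ring. The methyl group and the pyridyl ring thus sit on the two carbons that are to be joined, and both double bonds are drawn trans.

The whole change is `C/[CH:3]=[CH:4]/[CH2:1][O:8]/[CH:7]=[CH:9]/c1ccncc1>>C[C@H:3]([CH:4]=[CH2:1])[C@H:9](c1ccncc1)[CH:7]=[O:8]`. C9-C3 forms and O8-C1 breaks. C7-O8 rises to a double bond and C1-C4 rises to a double bond, while C9-C7 drops to a single bond and C4-C3 drops to a single bond. This list of bonds is common to both paths, which go by different names. The six reacting atoms form a ring at the transition state, a chair on one path and a boat on the other. The chair path leads to `[CH2:1]=[CH:4][C@@H:3](C)[C@@H:9]([CH:7]=[O:8])c1ccncc1` and the boat path to `[CH2:1]=[CH:4][C@@H:3](C)[C@H:9]([CH:7]=[O:8])c1ccncc1`, two products that differ in configuration at C9 as drawn.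

The forecaster reasoned that a chair would keep the two partial pi systems staggered and would let the substituents on C3 and C9 stay pseudo-equatorial. It argued that a boat would eclipse those systems and would bring the hydrogens on C4 and C7 toward each other. It argued that the boat would bring the methyl group and the pyridyl ring closer to the atoms of the other half. The forecaster judged that nothing in this substrate would force the boat. The forecaster expected that the chair path would have the lower barrier and that the gap between the two barriers would be the ordinary one for this preference.

Unless something else is named, an energy here is an electronic energy at ωB97M-V/def2-TZVP on geometries from B3LYP-D3(BJ)/def2-SVP in the gas phase, and a barrier is counted from the reactant at its lowest located minimum. On the order of the two paths, the blind forecast that the chair path would have the lower barrier holds: the barrier in electronic energy above the reactant at its lowest located minimum at ωB97M-V/def2-TZVP//B3LYP-D3(BJ)/def2-SVP in the gas phase on the boat path, 34.1 kcal/mol, is higher than that on the chair path, 30.9 kcal/mol. The blind forecast of 4.0 kcal/mol for the gap by which the chair path would lie below the other, both barriers taken in electronic energy above the reactant at its lowest located minimum at ωB97M-V/def2-TZVP//B3LYP-D3(BJ)/def2-SVP in the gas phase, came out 0.8 kcal/mol too large, which counts as a hit.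

Both paths can now be followed to their saddle points, beginning with what those structures share. By bond order is meant the Wiberg bond order in the IAO basis, at B3LYP-D3(BJ)/def2-SVP. Across the pair, the mean share of their change in bond order that the two forming and breaking bonds have made at the chair transition state, 45%, and that at the boat transition state, 46%, are about the same, and the transition state is central in both paths. On the product side, the reaction energy in electronic energy between the separate, relaxed molecules of the two sides at ωB97M-V/def2-TZVP//B3LYP-D3(BJ)/def2-SVP in the gas phase on the chair path, -12.5 kcal/mol, and that on the boat path, -12.8 kcal/mol, are about the same.

The geometries are the next question. For the forming bond, C9-C3 at the boat transition state, 2.52 Å, is longer than that bond at the chair transition state, 2.44 Å. For the breaking bond, O8-C1 at the chair transition state, 2.04 Å, is shorter than that bond at the boat transition state, 2.10 Å. Within each saddle point, at the chair transition state, C9-C3 is less advanced than O8-C1, and at the boat transition state, O8-C1 is further along than C9-C3. As for the balance between the two bonds, the synchronicity at the chair transition state, 0.60, is larger than that at the boat transition state, 0.53.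

With both structures described, the energies can be set side by side. The chair path is favoured over the boat path, of the paths computed, and the barrier in electronic energy above the reactant at its lowest located minimum at ωB97M-V/def2-TZVP//B3LYP-D3(BJ)/def2-SVP in the gas phase of the boat path lies 3.2 kcal/mol above that of the chair path. On the energies that belong to the geometries, the barrier in electronic energy above the reactant at its lowest located minimum at B3LYP-D3(BJ)/def2-SVP in the gas phase on the boat path, 27.3 kcal/mol, is higher than that on the chair path, 24.9 kcal/mol.

Does the C9-C3 distance at the transition state go along with the barrier here?

In this pair the lower barrier in electronic energy above the reactant at its lowest located minimum at ωB97M-V/def2-TZVP//B3LYP-D3(BJ)/def2-SVP in the gas phase goes with the shorter C9-C3 distance at the transition state.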